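`c1ccc([N+:2](=[CH2:9])[O-:4])cc1.CCOC(=O)[C:7]#[CH:8]`

I have to make C9-C7 and O4-C8, and I start from the drawing: `c1ccc([N+:2](=[CH2:9])[O-:4])cc1.CCOC(=O)[C:7]#[CH:8]>>CCOC(=O)[C:7]1=[CH:8][O:4][N:2](c2ccccc2)[CH2:9]1`. As drawn, from left to right, this step is a 1,3-dipolar cycloaddition of a nitrone to an alkyne.

I read the left side atom by atom. The nitrone carries a phenyl ring on N2, a methylene end at C9 and an oxygen at O4. N2 bears a formal plus charge and O4 a formal minus charge. The three atoms C9, N2 and O4 form one unit, with N2 in the middle. The alkyne carries an ester group on C7, and C8 bears a hydrogen. Each alkyne carbon takes one end of that unit: C9 bonds to C7, and O4 bonds to C8. N2 gains no new bond. Two bonds form.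

Now the bonds already there. C9-N2 drops to a single bond. C7-C8 is drawn triple on the left and double on the right. N2-O4 is drawn single on both sides, and the formal charges on N2 and O4 are gone on the right.

The product holds a five-membered ring. I walk round it: N2, C9, C7, C8, O4, back to N2. The ester group stays on C7 and the phenyl ring stays on N2. C8 keeps its hydrogen, and C9 keeps both of its hydrogens. The atoms of the ester group and the phenyl ring carry no labels, and I leave them aside.

That settles the drawing. Now I need my measures for energies and bonds. Energies are given in electronic energy at B3LYP-D3(BJ)/def2-SVP in the gas phase and a barrier is counted from the complex of the two partners, unless something else is named. For the bonds, by bond order is meant the Wiberg bond order in the IAO basis.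

I fix my eye on the two new bonds, C9-C7 and O4-C8. At 1% of the stretch of the path in which the bonds change, the electronic energy at B3LYP-D3(BJ)/def2-SVP in the gas phase is 2.8 kcal/mol above the complex of the two partners, with C9-C7 at 2.72 Å (bond order 0.06), O4-C8 at 2.39 Å (0.10).

Where does the transition state lie? The transition state is reached at 31% of the stretch of the path in which the bonds change. That gives me the place. Now its height. For the climb to it, the calculation gives a barrier of 7.9 kcal/mol in electronic energy above the complex of the two partners at B3LYP-D3(BJ)/def2-SVP in the gas phase. Beside it I set a barrier of 10.6 kcal/mol in electronic energy above the complex of the two partners at ωB97M-V/def2-TZVP//B3LYP-D3(BJ)/def2-SVP in the gas phase.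

I stay at that saddle point. How far have the bond changes come there? Judged by how far the bond changes have come at the transition state, 27% on average (under 40% early, over 60% late), the transition state is early; the per cent of the stretch says where it lies on the way, which is another measure. Which of C9-C7 and O4-C8 has come further at this point? At the transition state, O4-C8 and C9-C7 are about equally far along.

Next I take the whole stretch. Do the two new bonds change together or one after the other? Along the path O4-C8 and C9-C7 change together. Where does each of them reach the middle of its change? O4-C8 reaches half of its change at 45% of the stretch of the path in which the bonds change, and C9-C7 reaches half of its change at 46% of that stretch. Along the path the bonds change in one stage.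

I turn to C9-C7 and O4-C8 once more. At 98% of the stretch of the path in which the bonds change, the electronic energy at B3LYP-D3(BJ)/def2-SVP in the gas phase is 44.5 kcal/mol below the complex of the two partners, with C9-C7 at 1.52 Å (bond order 0.97), O4-C8 at 1.38 Å (1.05). At 98% of that stretch the path is not yet at its end: the energy there lies 12.3 kcal/mol above the minimum at the product end of the path. The step has a reaction energy that comes to -56.8 kcal/mol in electronic energy between the minima at the two ends of the path at B3LYP-D3(BJ)/def2-SVP in the gas phase.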